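Look at the two molecules you start from, `CC(C)(C)[C:9]#[N+:5][N-:7]C` and `CC[C:8]#[CH:4]`. In the one, C9 carries the tert-butyl group and is triply bonded to N5; N5 bears the positive formal charge, and N7 bears the negative one and the methyl group. In the other, C8 carries the ethyl group, C4 carries a hydrogen, and a triple bond joins the two. What can happen between them? The chain C9, N5, N7 has two ends, the triple bond has two carbons, and that leaves two ways of pairing them.

Here is one pairing: `CC(C)(C)[C:9]#[N+:5][N-:7]C.CC[C:8]#[CH:4]>>CC[c:8]1[c:9](C(C)(C)C)[n:5][n:7](C)[cH:4]1`. C9-C8 forms and N7-C4 forms. Walk round the new ring and you pass C9, N5, N7, C4, C8, and then you are back at C9. Here is the other pairing: `CC(C)(C)[C:9]#[N+:5][N-:7]C.CC[C:8]#[CH:4]>>CC[c:8]1[n:7](C)[n:5][c:9](C(C)(C)C)[cH:4]1`. This time C9-C4 forms and N7-C8 forms, and the walk goes C9, N5, N7, C8, C4. Each product has a five-membered ring. What differs is the place of the ethyl group: beside the carbon with the tert-butyl group, or beside the nitrogen with the methyl group. C8 is the substituted carbon. One pairing goes by the name substituted carbon at carbon, the other by the name substituted carbon at nitrogen.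

Three questions are open, and you should keep them apart. How far have the new bonds come at each transition state? How high is each barrier? And what tells the two transition states apart?

Begin with the substituted carbon at carbon path, where the reacting atoms form a ring of five atoms at the transition state. You need one convention for what comes next: the charges are IAO charges and the bond orders are of Wiberg's kind, in the IAO basis, at B3LYP-D3(BJ)/def2-SVP. How far has each new bond come? C9-C8 has covered 16% of the way to its product bond order at the transition state of the substituted carbon at carbon path, and N7-C4 has covered 17% of the way to its product bond order. Is either bond in front? N7-C4 and C9-C8 are about equally far along at the transition state of the substituted carbon at carbon path.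

Now put the same questions to the substituted carbon at nitrogen path, again with a ring of five reacting atoms but with the two carbons of the triple bond exchanged. C9-C4 has covered 17% of the way to its product bond order at the transition state of the substituted carbon at nitrogen path, and N7-C8 has covered 14% of the way to its product bond order. Is either bond in front here? At the transition state of the substituted carbon at nitrogen path, C9-C4 and N7-C8 are about equally far along. And where do these saddle points stand between the two ends of the reaction? The transition state is early in both paths.

How high are the barriers, then? Bear one thing in mind as you read them: unless something else is named, an energy here is an electronic energy at ωB97M-V/def2-TZVP on geometries from B3LYP-D3(BJ)/def2-SVP in the gas phase and a barrier is counted from the separated molecules. Both paths start from the same pair of molecules, and you can now set them side by side: from the substituted carbon at carbon path to the substituted carbon at nitrogen path the barrier in electronic energy above the separated molecules at ωB97M-V/def2-TZVP//B3LYP-D3(BJ)/def2-SVP in the gas phase goes down by 1.6 kcal/mol, from 8.8 kcal/mol to 7.2 kcal/mol. What is the verdict on the two? The substituted carbon at nitrogen path is favoured over the substituted carbon at carbon path, of the paths computed.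

What distinguishes the two transition states? Go round the reacting atoms one at a time. Take the carbon with the tert-butyl group: the charge on C9 at the transition state of the substituted carbon at nitrogen path, 0.02 e, is more positive than that at the transition state of the substituted carbon at carbon path, -0.01 e. Move to the nitrogen with the methyl group: the charge on N7 at the transition state of the substituted carbon at nitrogen path, -0.24 e, is more negative than that at the transition state of the substituted carbon at carbon path, -0.20 e. What about the two carbons of `[CH:4]#[C:8]CC`? One pairing shows C8 with a charge of -0.07 e at the transition state of the substituted carbon at carbon path and C4 with a charge of -0.23 e. The other pairing shows C8 with a charge of -0.02 e at the transition state of the substituted carbon at nitrogen path and C4 with a charge of -0.27 e.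

And what do you find at the far end, with the two products relaxed? The reaction energy in electronic energy between the separate, relaxed molecules of the two sides at ωB97M-V/def2-TZVP//B3LYP-D3(BJ)/def2-SVP in the gas phase on the substituted carbon at nitrogen path, -112.8 kcal/mol, is lower than that on the substituted carbon at carbon path, -109.6 kcal/mol. One check remains for you: what do the barriers look like at the level used for the geometries? The barrier in electronic energy above the separated molecules at B3LYP-D3(BJ)/def2-SVP in the gas phase on the substituted carbon at nitrogen path, 3.7 kcal/mol, is lower than that on the substituted carbon at carbon path, 5.4 kcal/mol.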